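What do the drawn structures show? The diene `[CH2:3]=[CH:6]/[CH:4]=[CH:2]/Cl` carries a chlorine on its terminal carbon C2, while the other terminus, C3, is a plain methylene end. In the dienophile `[CH2:5]=[C:7](Br)C=O`, C7 holds both a bromine and the aldehyde group, and C5 is again a methylene end. Two bonds form, C3-C5 and C2-C7, and the reacting atoms make a ring of six at an endo transition state, with the aldehyde's carbonyl group s-cis to the C5-C7 double bond. In the product `O=C[C@@]1(Br)CCC=C[C@H]1Cl` the chlorinated carbon stands next to the carbon that bears bromine and the aldehyde group.

How high would one place the barrier from this alone? The forecaster reasoned that the aldehyde group should speed the addition. It reasoned that the halogens would help somewhat as well. The forecaster argued that three substituents around the new bond at the substituted ends should cost energy, so it expected a barrier above that of an unsubstituted pairing. The forecaster expected a strongly negative reaction energy, and it thought that the substituted neighbours in the ring would take some of that release away.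

Which convention applies to the energies? Here what follows is electronic energy at ωB97M-V/def2-TZVP on geometries from B3LYP-D3(BJ)/def2-SVP in the gas phase wherever nothing else is named, with each barrier counted from the separated molecules.

What does the saddle point cost in that convention? The calculation gives a barrier in electronic energy above the separated molecules at ωB97M-V/def2-TZVP//B3LYP-D3(BJ)/def2-SVP in the gas phase that comes to 15.0 kcal/mol. On this height, the blind forecast of 21.5 kcal/mol for the barrier in electronic energy above the separated molecules at ωB97M-V/def2-TZVP//B3LYP-D3(BJ)/def2-SVP in the gas phase lies 6.5 kcal/mol over the calculated value. The blind forecast of -31.0 kcal/mol for the reaction energy in electronic energy between the separate, relaxed molecules of the two sides at ωB97M-V/def2-TZVP//B3LYP-D3(BJ)/def2-SVP in the gas phase lies 17.7 kcal/mol over the calculated value.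

What comes with the vibrations? As a first correction, going from electronic energy to electronic energy with zero-point energy at B3LYP-D3(BJ)/def2-SVP in the gas phase raises the barrier, counted from the separated molecules, by 1.9 kcal/mol. The thermal terms lead to a barrier in enthalpy above the separated molecules at ωB97M-V/def2-TZVP//B3LYP-D3(BJ)/def2-SVP in the gas phase that comes to 16.2 kcal/mol.

What comes next in the sequence of quantities? The free energy of activation is the free energy of the transition state counted from the chosen starting point, at a stated temperature and standard state.

What does it amount to? In the harmonic treatment, going from electronic energy to free energy (harmonic, 1 atm) at B3LYP-D3(BJ)/def2-SVP in the gas phase raises the barrier, counted from the separated molecules, by 14.9 kcal/mol. The same saddle point then has a barrier in free energy (harmonic, 1 atm) above the separated molecules at ωB97M-V/def2-TZVP//B3LYP-D3(BJ)/def2-SVP in the gas phase that comes to 29.9 kcal/mol.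

How are the low modes and the standard state handled? With the other treatment of the low modes one finds a barrier in free energy (low modes after Grimme, 1 atm) above the separated molecules at ωB97M-V/def2-TZVP//B3LYP-D3(BJ)/def2-SVP in the gas phase that comes to 30.8 kcal/mol. Changing the standard state as well leaves a barrier in free energy (low modes after Grimme, 1 M) above the separated molecules at ωB97M-V/def2-TZVP//B3LYP-D3(BJ)/def2-SVP in the gas phase that comes to 28.9 kcal/mol.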